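`FC(F)(F)c1ccc([N:1]=[N+:8]=[N-:4])cc1.[CH:2]#[CH:7]`

Let us start with the bonds. N1-C2 forms and N4-C7 forms; these are the two new bonds of the step, and no bond is broken outright. Here is the reaction with its labels: `FC(F)(F)c1ccc([N:1]=[N+:8]=[N-:4])cc1.[CH:2]#[CH:7]>>FC(F)(F)c1ccc(-[n:1]2[n:8][n:4][cH:7][cH:2]2)cc1`.

Look at the azide `FC(F)(F)c1ccc([N:1]=[N+:8]=[N-:4])cc1`. N1 is the nitrogen that carries the benzene ring, and that ring holds the trifluoromethyl group opposite to it. N8 is the middle nitrogen with the formal positive charge, and N4 is the end nitrogen with the formal negative charge. The partner is `[CH:2]#[CH:7]`, two carbons joined by a triple bond, each with one hydrogen. What do you get when both ends of the azide bond to both carbons? You get a ring of five atoms, three nitrogens and two carbons, drawn in `FC(F)(F)c1ccc(-n2ccnn2)cc1`.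

All structures, the saddle point and the minima on both sides, were optimised at B3LYP-D3(BJ)/def2-SVP in the gas phase. The remaining levels are single points on those structures. Now you can ask two things. What does each change of level do to the barrier? And how high is the barrier at each level?

You need a convention before any number appears: energies are given in electronic energy at B3LYP-D3(BJ)/def2-SVP in the gas phase, unless something else is named, and a barrier is counted from the separated molecules.

Take the shifts in turn, and begin with the other hybrid and its triple-zeta basis. In electronic energy in the gas phase, the change from B3LYP-D3(BJ)/def2-SVP to PBE0-D3(BJ)/def2-TZVP//B3LYP-D3(BJ)/def2-SVP raises the barrier, counted from the separated molecules, by 2.2 kcal/mol. Next comes the range-separated level that keeps the basis set of the geometry. In electronic energy in the gas phase, the change from B3LYP-D3(BJ)/def2-SVP to ωB97X-D/def2-SVP//B3LYP-D3(BJ)/def2-SVP raises the barrier, counted from the separated molecules, by 4.2 kcal/mol. And with the triple-zeta basis on that same level? In electronic energy in the gas phase, the change from B3LYP-D3(BJ)/def2-SVP to ωB97X-D/def2-TZVP//B3LYP-D3(BJ)/def2-SVP raises the barrier, counted from the separated molecules, by 7.4 kcal/mol.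

Now the barriers themselves, in the same order of levels. At the geometry's own level the calculation finds a barrier in electronic energy above the separated molecules at B3LYP-D3(BJ)/def2-SVP in the gas phase that comes to 13.5 kcal/mol. The first single point yields a barrier in electronic energy above the separated molecules at PBE0-D3(BJ)/def2-TZVP//B3LYP-D3(BJ)/def2-SVP in the gas phase that comes to 15.7 kcal/mol. Then you have a barrier in electronic energy above the separated molecules at ωB97X-D/def2-SVP//B3LYP-D3(BJ)/def2-SVP in the gas phase that comes to 17.7 kcal/mol. The final entry of this series is a barrier in electronic energy above the separated molecules at ωB97X-D/def2-TZVP//B3LYP-D3(BJ)/def2-SVP in the gas phase that comes to 20.9 kcal/mol.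

What about the energy of the whole step, from the two separate reactants to the ring? Keep the order once again. The optimised structures lead to a reaction energy in electronic energy between the separate, relaxed molecules of the two sides at B3LYP-D3(BJ)/def2-SVP in the gas phase that comes to -72.1 kcal/mol. The second level has a reaction energy in electronic energy between the separate, relaxed molecules of the two sides at PBE0-D3(BJ)/def2-TZVP//B3LYP-D3(BJ)/def2-SVP in the gas phase that comes to -76.1 kcal/mol. The third comes out with a reaction energy in electronic energy between the separate, relaxed molecules of the two sides at ωB97X-D/def2-SVP//B3LYP-D3(BJ)/def2-SVP in the gas phase that comes to -78.5 kcal/mol. For the fourth, write down a reaction energy in electronic energy between the separate, relaxed molecules of the two sides at ωB97X-D/def2-TZVP//B3LYP-D3(BJ)/def2-SVP in the gas phase that comes to -71.7 kcal/mol.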